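Let us stand at the reactant end of the path, where every bond is still as we have drawn it. The molecule on the board is `C=[C:1](/[C:4](N)=[CH:5]\C)[NH2:7]`. We read off a chain of four carbons with two double bonds. C1 carries a terminal methylene group and the amino nitrogen N7. C1 is joined by a single bond to C4, which carries its own amino group and is double-bonded to C5. C5 holds one hydrogen and a methyl group.

Now the product, `C=[C:1]1[C-:4](N)[C@H:5](C)[NH2+:7]1`. N7 has become an ammonium centre inside a ring, and C4 is drawn as a carbanion. The ring runs through C1, C4, C5 and N7, so it has four members, and the reacting atoms at the transition state form that same ring of four. The methylene group on C1 stays outside the ring. As for the bonds, N7-C5 forms, and C4-C5 drops to a single bond.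

That leaves us with questions for the walk along the path. How high is the energy at the point where we begin to look? Where along the way does the transition state lie? How many stages does the path have? And where does the new bond stand near the product end?

We settle our conventions before reading anything. For the energies, barriers are counted from the minimum at the reactant end of the path; unless something else is named they are given in electronic energy, in the gas phase, at B3LYP-D3(BJ)/def2-SVP. For the bonding, charges are IAO charges and bond orders are Wiberg bond orders in the IAO basis.

We begin near the start of the stretch and look at the gap between the nitrogen and the carbon it is going to reach. The calculation gives that at 6% of the stretch of the path in which the bonds change the electronic energy at B3LYP-D3(BJ)/def2-SVP in the gas phase is 36.3 kcal/mol above the minimum at the reactant end of the path, with N7-C5 at 2.32 Å (bond order 0.07).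

Next we ask for the shape of the whole route, and the calculation tells us that the path has a single stage. Then we look for the marker of the new bond, and here N7-C5 reaches half of its change at 62% of the stretch of the path in which the bonds change.

Where is the top? According to the calculation, the transition state comes at 76% of that stretch, and judged by how far the bond changes have come, the transition state is late. For the saddle point the calculation gives a barrier of 71.0 kcal/mol in electronic energy above the minimum at the reactant end of the path at B3LYP-D3(BJ)/def2-SVP in the gas phase. On the same geometry, the second method gives a barrier of 71.1 kcal/mol in electronic energy above the minimum at the reactant end of the path at ωB97M-V/def2-TZVP//B3LYP-D3(BJ)/def2-SVP in the gas phase.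

What remains is the far side of the saddle, where we look once again at the nitrogen and its new carbon partner in the ring. The calculation gives that at 98% of the stretch of the path in which the bonds change the electronic energy at B3LYP-D3(BJ)/def2-SVP in the gas phase is 67.2 kcal/mol above the minimum at the reactant end of the path, with N7-C5 at 1.63 Å (bond order 0.83).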